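Of the bonds to be made and broken in `C[C:5](/[CH:1]=[C:9](/OC(F)(F)F)[CH:6]=[CH2:8])=[C:3]=O>>C[C:5]1=[CH:1][C:9](OC(F)(F)F)=[CH:6][CH2:8][C:3]1=O`, one has to be made, C3-C8, and none has to be broken. As drawn, from left to right, this step is a six-electron ring closure of a dienylketene to a cyclohexa-2,4-dienone. The reactant is an open chain of six carbons, running C3, C5, C1, C9, C6, C8. C3 is the ketene carbon, double-bonded to its oxygen and to C5. C5 carries a methyl group and is joined to C1, which is double-bonded to C9. C9 carries the trifluoromethoxy group and is joined to C6, which is double-bonded to the methylene end, C8. The two ends of the chain are the atoms that meet. Along the chain, C3-C5 drops to a single bond, C1-C9 drops to a single bond and C6-C8 drops to a single bond, while C5-C1 rises to a double bond and C9-C6 rises to a double bond. The new bond closes a six-membered ring, with C3 as its ketone carbon, bearing the oxygen, and C8 as its methylene carbon, bearing two hydrogens. Gas phase, electronic energies, barriers from the reactant at its lowest located minimum; the geometries come from B3LYP-D3(BJ)/def2-SVP. This step's barrier is 10.9 kcal/mol at B3LYP-D3(BJ)/def2-SVP and 12.0 kcal/mol at B3LYP-D3(BJ)/def2-TZVP: it moves by +1.1 kcal/mol. Of its class 115 steps are computed alike: for them that move has a median of +1.3 kcal/mol, and eight of ten lie between +0.9 kcal/mol and +1.8 kcal/mol: this step lies inside that span. With the median of the class added, the barrier at B3LYP-D3(BJ)/def2-SVP met the one at B3LYP-D3(BJ)/def2-TZVP within 0.5 kcal/mol in eight of ten or more of the counted steps; the same sum and allowance serve for a next step computed alike. This step's own barriers, 10.9 kcal/mol at B3LYP-D3(BJ)/def2-SVP and 12.0 kcal/mol at B3LYP-D3(BJ)/def2-TZVP, differ by 1.1 kcal/mol; once the median is added the distance is 0.2 kcal/mol (the sum: 12.2 kcal/mol): within the allowance. The 115 steps counted include this step.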